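Read the groups off the drawing first: `CC(=O)[C:6]#[N+:5][O-:7].C[C:2]#[C:4]Br>>CC(=O)[c:6]1[n:5][o:7][c:4](Br)[c:2]1C`. As drawn, from left to right, this step is a 1,3-dipolar cycloaddition of a nitrile oxide to an alkyne. The nitrile oxide has an acetyl group on C6, and the carbonyl carbon of that group is the direct neighbour of this reacting atom. C6 is triply bonded to N5, which has the formal positive charge, and N5 holds O7, which has the formal negative charge and no other partner. The alkyne is unsymmetrical: C2 has a methyl group, C4 has a bromine atom, and neither end has a hydrogen. Two bonds form: C6-C2 joins the methyl end of the alkyne to the acetyl-bearing carbon, and O7-C4 joins the oxygen to the bromine-bearing carbon. Read along the new ring of the product, the atoms run C6, N5, O7, C4, C2. C6-N5 and C2-C4, triple on the left, are ring bonds on the right. The formal charges on N5 and O7 are gone from the product, and no atom leaves: every atom of the two molecules stands in it. Nothing was optimised in a solvent model: the gas-phase geometries are kept, and the energy in such a model is computed on them as they are; as its zero a barrier has the separated molecules; one level serves throughout, B3LYP-D3(BJ)/def2-SVP, and the energies are electronic. For this step the calculation gives a barrier of 11.3 kcal/mol in the gas phase and of 12.5 kcal/mol in a conductor-like polarizable continuum model of toluene, a shift of +1.2 kcal/mol with the change of medium. Across the 285 steps counted in this class, eight of ten shifts lie from +0.6 kcal/mol to +1.6 kcal/mol, around a median of +1.1 kcal/mol; this step is one of the counted; it lies within that span. For a further step that belongs to this class, add 1.1 kcal/mol to the value in the gas phase, and the result estimates that step's barrier in the conductor-like model of toluene; the margin on that is 0.5 kcal/mol (so far does the span reach from its median); the margin tells how well the one medium's barrier can stand in for the other's, nothing on the continuum model's accuracy. Worked through for this step, 11.3 kcal/mol plus 1.1 kcal/mol equals 12.4 kcal/mol; the barrier computed in the conductor-like model of toluene is 12.5 kcal/mol, and that leaves 0.1 kcal/mol, inside the margin; without the 1.1 kcal/mol of the rule the gap is 1.2 kcal/mol.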